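`Br[C:2]#[N+:4][O-:3].O=C1CCC[C:8](Cl)=[CH:1]1`

The bonds of this step change in a ring of five reacting atoms at the saddle point, C2, N4, O3, C8 and C1, and the reaction as drawn runs `Br[C:2]#[N+:4][O-:3].O=C1CCC[C:8](Cl)=[CH:1]1>>O=C1CCC[C@@:8]2(Cl)[O:3][N:4]=[C:2](Br)[C@@H:1]12`. As drawn, from left to right, this step is a 1,3-dipolar cycloaddition of a nitrile oxide to an alkene.

One partner, `[O-:3][N+:4]#[C:2]Br`, is an unbranched chain of four heavy atoms. Bromine stands on C2, C2 is joined to N4 by a triple bond, and N4 is joined to O3 by a single bond. N4 bears the formal positive charge and O3 the formal negative charge. Bromine is the only substituent of this partner, and it stands directly on a reacting atom. The other partner, `O=C1[CH:1]=[C:8](Cl)CCC1`, is a six-membered carbocyclic ketone with one carbon-carbon double bond in the ring, C1-C8. C1 carries one hydrogen and is bonded directly to the carbonyl carbon. C8 carries chlorine and is bonded to a methylene group of the ring. The two ends of the alkene therefore bear different neighbours: the carbonyl group stands next to C1, and the chlorine stands on C8.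

Two bonds form. C2-C1 joins the carbon of the nitrile oxide to the alkene carbon beside the carbonyl group, and O3-C8 joins the oxygen of the nitrile oxide to the alkene carbon that bears chlorine. C2-N4 drops to a double bond, and C1-C8 drops to a single bond. O3-N4 is drawn as a single bond on both sides, and the formal charges on N4 and O3 are absent from the product, `O=C1CCC[C@@:8]2(Cl)[O:3][N:4]=[C:2](Br)[C@@H:1]12`. In that product, C1, C8, O3, N4 and C2 make up a new ring, which shares the C1-C8 bond with the carbocycle. C2 keeps its bromine and is bonded to N4 and C1. C8 is bonded to chlorine, O3, C1 and the ring methylene group. C1 is bonded to hydrogen, C2, C8 and the carbonyl carbon. Both C1 and C8 are drawn as stereocentres. The carbonyl group and the bonds to bromine and chlorine stay as drawn in the reactants.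

How far a bond has come means the share that it has made of its change in Wiberg bond order between the path's two ends; energies are electronic, at B3LYP-D3(BJ)/def2-SVP, in the gas phase, counted from the complex of the two partners. The step has a barrier of 15.7 kcal/mol and a reaction energy of -36.4 kcal/mol. The saddle point has C2-C1 at 2.18 Å (bond order 0.29) and O3-C8 at 2.34 Å (bond order 0.21). The 1,461 steps of its class, computed alike, have a median of 26% for how far the two forming bonds have come at the saddle point, and eight of ten lie between 21% and 31%; here it is 26% on the mean: this step lies inside that span. Up to a reaction energy of -34.6 kcal/mol, their median, these steps make up the more downhill half, with saddle points at a median of 24%; the other half at 29%: in this class the bonds have come less far at the saddle points of the more downhill steps; this step is of the more downhill half. Its class beside two others computed alike, in the order of their median reaction energies; each gives that median and the median of how far the bonds have come at the saddle points: this step's class, 1,461 steps: -34.6 kcal/mol, 26%; a transfer of two hydrogens from an amine borane to a carbonyl group, 97 steps: -15.3 kcal/mol, 38%; an electrocyclic ring opening of a cyclobutenone to a vinylketene, 632 steps: -1.5 kcal/mol, 59%. Eight of ten or more of the steps of this step's class keep within 5 points of its median; allow for as much on a next step of the class; less far the more downhill that next step is. For steps of this kind the more reliable ωB97M-V/def2-TZVP puts the reaction energy about 10 kcal/mol lower than B3LYP-D3(BJ)/def2-SVP does, which would make it about -46 kcal/mol for this step. At ωB97M-V/def2-TZVP the median reaction energy for this step's class would be about -45 kcal/mol in place of -34.6 kcal/mol.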